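Student: How does the cyano group on this aziridine turn itself round, and how high is the climb?

Start with what is drawn. The reactant `C#C[C@H]1N[C@H:9]1[C:7]#[N:8]` is a three-membered ring made of one nitrogen and two carbons. One ring carbon bears an ethynyl group. The other ring carbon is C9, and it bears the cyano group through C7, with N8 at the outer end of the triple bond. In the product `C#C[C@H]1N[C@H:9]1[N+:8]#[C-:7]` the same two atoms are still joined to each other, but the group hangs on the ring by its other end. Two bonds tell the whole story: C9-C7 breaks and C9-N8 forms. C9, C7 and N8 make up a ring of three atoms at the transition state.

What would one expect with only the drawings at hand? The forecaster pictured the cyano unit pivoting as a whole, side-on to C9 and partly bonded through both of its ends. It reasoned that such a bridged shift would need no intermediate, so the path should run in a single stage. The forecaster thought the old bond to carbon would give way before the new bond to nitrogen was made. The forecaster judged that the transition state would be central. For the height, the forecaster reasoned that the lone pair of the ring nitrogen could help a cation-like C9, while the small ring should resist the flattening that such a centre would want. The forecaster weighed these against the cost it assumed for a bridged migration and guessed a barrier on that balance.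

Now walk along the path. Two conventions come in here. On energies: unless something else is named, an energy here is an electronic energy at B3LYP-D3(BJ)/def2-SVP in the gas phase, and a barrier is counted from the minimum at the reactant end of the path. On bonds: by bond order is meant the Wiberg bond order in the IAO basis.

Look at the triangle on the reactant side and ask where each end of the cyano group stands relative to C9. The calculation gives that at 23% of the stretch of the path in which the bonds change the electronic energy at B3LYP-D3(BJ)/def2-SVP in the gas phase is 57.2 kcal/mol above the minimum at the reactant end of the path, with C9-N8 at 2.00 Å (bond order 0.20), C9-C7 at 1.61 Å (0.81).

Where does the top of the path lie? According to the calculation, the transition state lies at 41% of the stretch of the path in which the bonds change. The climb to it comes out as a 62.1 kcal/mol barrier in electronic energy above the minimum at the reactant end of the path at B3LYP-D3(BJ)/def2-SVP in the gas phase. On the same geometries the calculation also gives a 58.4 kcal/mol barrier in electronic energy above the minimum at the reactant end of the path at ωB97M-V/def2-TZVP//B3LYP-D3(BJ)/def2-SVP in the gas phase. On the height: the blind forecast of 55.0 kcal/mol for the barrier in electronic energy above the minimum at the reactant end of the path at B3LYP-D3(BJ)/def2-SVP in the gas phase came out 7.1 kcal/mol too low. On the place of the saddle point: the blind forecast that the transition state would be central holds: judged by how far the bond changes have come, the transition state is central.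

Do the two bonds change one after the other? By the calculation, C9-C7 reaches half of its change at 46% of the stretch of the path in which the bonds change, and C9-N8 reaches half of its change at 48% of that stretch. On the sequence: the blind forecast that C9-C7 would change before C9-N8 along the path stays open: the calculation does not settle it.

Next look at the product side, where the question is which atom of the cyano group now holds on to C9. The calculation finds that at 97% of the stretch of the path in which the bonds change the electronic energy at B3LYP-D3(BJ)/def2-SVP in the gas phase is 38.0 kcal/mol above the minimum at the reactant end of the path, with C9-N8 at 1.46 Å (bond order 0.93), C9-C7 at 2.26 Å (0.06).

That leaves the form of the path as a whole: the blind forecast that the path would run in one stage holds: the path runs in one stage.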